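How high is the barrier here? I turn to the drawing. Here is the step: `C=C(C)[C@@H]1CC[C@H](C)[C@@H](CCC(C)=O)[C:2](=[O:3])C1.[RuH2:4]<-1<-2(<-[C-]#[O+])<-[P](C(C)C)(C(C)C)CC[NH:1]2CC[P]1(C(C)C)C(C)C>>C=C(C)[C@@H]1CC[C@H](C)[C@@H](CCC(C)=O)[C@H:2]([O-:3])C1.[RuH+:4]<-1<-2(<-[NH:1](CC[P]1(C(C)C)C(C)C)CC[P]2(C(C)C)C(C)C)<-[C-]#[O+]`

What happens here is the shift of a hydride from a pincer complex of ruthenium to a carbonyl group, as far as the ion pair. I see the ketone C2-O3 in a carbocyclic ring. A chain ending in a methyl ketone sits on the next ring carbon, and an isopropenyl group sits further round the ring. The ligands on Ru4 at the start include carbon monoxide and an amine pincer with two diisopropylphosphino arms. Ru4 also carries two hydrides, H4 among them, and N1 carries H1. As drawn, C2-H4 forms while Ru4-H4 breaks. The two drawn molecules lie together as a single complex at the start. The neural network potential OrbMol v2 produced both geometries and energies. I take the forecast first.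

The forecaster saw the drawing, the kind of step, the method and a note on the starting form, and no number. The forecaster reasoned that the two hydrides on Ru4, held opposite each other, pushed strongly on one another and left H4 loosely bound and very hydridic. It judged that the electron-rich phosphine arms and the amine donor more than made up for the pull of the carbon monoxide. It considered the ring ketone at C2 hindered by its branched neighbour, yet judged that the clash with the isopropyl groups would not prevent an outer-sphere approach. It expected a hydrogen bond from H1 to O3 to polarise the carbonyl and keep the barrier modest. It reasoned that charge separation, costly in the gas phase, would be eased by tight pairing of the alkoxide with the cation and by the remaining hydride opposite the vacated site, leaving the step mildly uphill. It expected a somewhat late saddle point, with the weak Ru4-H4 bond and the strong hydride push keeping it from the extreme.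

Now I turn to the calculation. Just this step of the cycle was computed. The electronic energies hold no zero-point energy, and a hydrogen moves in this step. OrbMol v2 was fitted to ωB97M-V/def2-TZVPD, and a small network trained at that level on similar steps corrected the electronic energies. I come to the energies. Values are gas-phase electronic energy, counted from the first minimum. I read a 10.6 kcal/mol barrier for this step. The barrier starts from a single conformer and arrangement of the partners, and a lower one may exist. For the barrier the forecast stood at 11.0 kcal/mol, 0.4 kcal/mol too high. The step ends 7.7 kcal/mol above its start. For end minus start the guess came to 5.0 kcal/mol, 2.7 kcal/mol too low. In one direction, forward or back, the barrier is near the error of the method.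

I look at the geometry next, starting with the moving hydrogen. C2-H4 is 1.59 Å at the top of the barrier. The guess for C2-H4 in the transition state, 1.50 Å, ended up 0.09 Å too short. Then I take the metal side. Ru4-H4 is 1.76 Å at the top of the barrier. The guess for Ru4-H4 at the saddle point, 1.87 Å, turned out 0.11 Å too long. Ru4-N1 is 2.19 Å at the top of the barrier. At the top of the barrier the angle Ru4-H4-C2 comes to 144°. Now I take the oxygen end. At the top of the barrier O3-C2 reads 1.26 Å. At the top of the barrier O3···H1 reads 1.87 Å, and the angle N1-H1-O3 is 155° at the top of the barrier. N1-H1 is 1.03 Å at the top of the barrier. I finish with the final form. H1 stays on N1, and at the end it holds O3 in an ion pair, and its own move was not followed. Though it is not drawn, at the end H4 is still held by Ru4 as well. Bond lengths at the start and the end are left out, as too few were checked.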